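One bond has to be made and one broken in `C/[C:8](=[CH:9]/[C:6](c1ccc([N+](=O)[O-])cc1)=[O:1])[O:7][SiH3:5]>>C[C:8](/[CH:9]=[C:6](/c1ccc([N+](=O)[O-])cc1)[O:1][SiH3:5])=[O:7]`. O1-Si5 forms. O7-Si5 breaks. As drawn, from left to right, this step is a 1,5-shift of a silyl group between the two oxygens of a silyl enol ether of a 1,3-dicarbonyl compound. The reactant, `C/[C:8](=[CH:9]/[C:6](=[O:1])c1ccc([N+](=O)[O-])cc1)[O:7][SiH3:5]`, is a molecule in which an open-chain path of five atoms links O7 to O1 through C8, C9 and C6. Si5 is bonded to O7 and carries three hydrogens, so the silyl group has no substituent other than hydrogen. C8 bears a methyl group and O7, and it is joined to C9 by a double bond. C9 bears one hydrogen and is joined to C6 by a single bond. C6 is the carbonyl carbon of a ketone: it holds O1 by a double bond and carries a phenyl ring. At the position para to C6, that ring bears a nitro group, whose nitrogen has a formal positive charge and one of whose oxygens has a formal negative charge, so the molecule as a whole is neutral. O1 is bonded to C6 alone. As drawn, the C9-C8 double bond has O7 and C6 on the same side, with the methyl group on the side opposite C6. Beyond the two bonds at Si5, four bonds of the path change their order. C6-C9 rises to a double bond and C8-O7 rises to a double bond, while O1-C6 drops to a single bond and C9-C8 drops to a single bond. In the product, `C[C:8](=[O:7])/[CH:9]=[C:6](\[O:1][SiH3:5])c1ccc([N+](=O)[O-])cc1`, O1 bears the silyl group and O7 is the carbonyl oxygen of a ketone at C8, while the new C6-C9 double bond has O1 and C8 on the same side. Both barriers count from the reactant at its lowest located minimum, at B3LYP-D3(BJ)/def2-SVP, with geometries and harmonic frequencies of that level, as an ideal gas at 298.15 K and 1 atm; in this class one molecule passes through the saddle point. From electronic to Gibbs free energy a barrier adds three changes: zero-point energy, thermal enthalpy, and entropy times minus the temperature. In electronic energy 4.8 kcal/mol, in free energy 5.8 kcal/mol: this reaction's correction comes to +1.0 kcal/mol. The entropy term alone comes to +1.7 kcal/mol: a single molecule keeps its translation and nearly all its rotation on the way to the saddle point. Over 106 counted reactions of the class: a median of +1.2 kcal/mol, +0.4 kcal/mol to +2.2 kcal/mol for four in five; here it lies inside that range. Adding 1.2 kcal/mol to the electronic barrier of each of these reactions gave the one in free energy to within 1.0 kcal/mol in at least four cases in five: the margin to keep. This reaction's own sum, 6.0 kcal/mol, misses the computed 5.8 kcal/mol by 0.2 kcal/mol: inside the margin.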